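Student: In `CC(C)(C)[C:5]#[CH:4].Br[B:6](Br)[Br:3]>>CC(C)(C)/[C:5](=[CH:4]/[Br:3])[B:6](Br)Br`, which bonds are made and broken, and what do two kinds of calculation give for the barrier of this step?

Tutor: Two bonds have to be made, C5-B6 and C4-Br3, and one has to be broken, B6-Br3. The step drawn here, read from left to right, is a haloboration of an alkyne, boron and the halogen adding to one side over four centres. The alkyne `[CH:4]#[C:5]C(C)(C)C` has a triple bond between C5 and C4. C5 carries a tert-butyl group, and C4 carries one hydrogen and stands at the end of the chain. The partner `Br[B:6](Br)[Br:3]` is a single boron atom, B6, with three bromine atoms on it, and Br3 is one of those three. The product `CC(C)(C)/[C:5](=[CH:4]/[Br:3])[B:6](Br)Br` is an alkene with a double bond between C5 and C4. C5 now bears the tert-butyl group and B6, C4 bears Br3 and its hydrogen, and B6 bears two bromine atoms. As drawn, B6 and Br3 stand on the same side of that double bond, with the tert-butyl group across from Br3.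

Barriers from the separated molecules, in electronic energy, in the gas phase, on geometries optimised at B3LYP-D3(BJ)/def2-SVP. The barrier of this step: 14.4 kcal/mol at M06-2X/def2-TZVP; 12.8 kcal/mol at ωB97M-V/def2-TZVP; the move, -1.6 kcal/mol. In its class the 87 steps computed alike have a median move of -2.5 kcal/mol; eight of ten of those steps lie between -3.2 kcal/mol and -1.9 kcal/mol: this step lies over the upper end of that span. Take the barrier at M06-2X/def2-TZVP of a next step computed alike and add the median of its class; the barrier at ωB97M-V/def2-TZVP should lie within 0.7 kcal/mol of that: no fewer than eight of ten counted steps lay within the allowance. Left as they are, this step's two barriers are 1.6 kcal/mol apart; with the median added the sum reads 11.9 kcal/mol and misses by 0.9 kcal/mol: outside the allowance. This step is one of the 87 steps counted.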